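A: Begin with what the forecaster could see. It had the drawn structures, the list of bonds that change, the level and the medium. It saw no energy, no length and no bond order from the calculation.

B: Then put the structures down as it had them.

A: The reactant is `C#C[CH:2]([C:8]#[CH:5])[CH2:6][OH:1]`. C2 carries two ethynyl groups and the hydroxymethyl arm, C6 with O1 and H1. The products are `C#C[CH:2]=[C:8]=[CH2:5]` and `[O:1]=[CH2:6]`.

B: Which bonds have to move?

A: The new bond is C5-H1. O1-H1 breaks, and C6-C2 breaks as well. O1-C6 rises to a double bond and C2-C8 rises to a double bond. C8-C5 was drawn triple and ends as a double bond of the cumulated pair. The reacting atoms form a ring of six atoms at the transition state.

B: How did the forecaster get from there to a barrier?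

A: The forecaster reasoned that two strong sigma bonds would be given up for a carbonyl pi bond and a carbon-hydrogen bond. It thought an alkyne would take up the hydrogen less willingly than an alkene would. The forecaster argued that the second ethynyl group on C2 should spread the developing pi character and take something off the cost. A costly step was still what it expected.

B: And the look of the transition state?

A: The forecaster assumed that the step would cost energy overall, and it inferred that the transition state should be late. The hydrogen was expected to be past the midpoint of its transfer, and the forecaster pictured its bond to oxygen as noticeably stretched.

B: Geometry before energy, then. Where does H1 sit?

A: At the reactant end the optimised structure has O1-H1 at 0.97 Å at the reactant end of the path. At the saddle point the hydrogen stands between its two partners, with C5-H1 at 1.39 Å at the transition state. The forecast of 1.40 Å for C5-H1 was 0.01 Å too long, which counts as a hit.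

B: The oxygen side?

A: There the structure shows O1-H1 at 1.21 Å. On that distance, the forecast of 1.20 Å for O1-H1 was 0.01 Å too short, which counts as a hit.

B: The carbon-carbon bond had no committed length. What does it do?

A: It starts as C6-C2 at 1.56 Å at the reactant end of the path, and the saddle point has C6-C2 at 2.16 Å at the transition state.

B: What moves in the imaginary mode?

A: The saddle point carries a single imaginary frequency of 1331i cm-1. Within that mode, of the stretching of the three forming and breaking bonds in the imaginary mode, C5-H1 makes up 49%, and of the stretching of the three forming and breaking bonds in the imaginary mode, O1-H1 makes up 50%. For the third bond, of the stretching of the three forming and breaking bonds in the imaginary mode, C6-C2 makes up 1%.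

B: Lengths say one thing about progress. What do the bond orders say?

A: A convention comes with them: charges are IAO charges and bond orders are Wiberg bond orders in the IAO basis, at B3LYP-D3(BJ)/def2-SVP. For the hydrogen transfer, C5-H1 stands at 42% of its change in bond order at the transition state, and O1-H1 stands at 47% of its change in bond order. By these bond orders the hydrogen is a little short of the midpoint of its transfer, not past it as the forecaster expected. For the cleavage, C6-C2 stands at 58% of its change in bond order. On average the three forming and breaking bonds stand at 49% of their change in bond order.

B: And the position of the transition state?

A: The blind forecast that the transition state would be late does not hold: the transition state is central. Along the whole way, the path has a single stage.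

B: Does charge build up on the hydrogen or on its acceptor?

A: H1 goes from 0.34 e on H1 at the reactant end of the path to 0.28 e on H1 at the transition state. C5 goes from -0.22 e on C5 at the reactant end of the path to -0.32 e on C5 at the transition state.

B: Now the energies. Under which convention?

A: For all of them, the level is ωB97M-V/def2-TZVP//B3LYP-D3(BJ)/def2-SVP in the gas phase and the energies are given in electronic energy, unless something else is named; a barrier is counted from the minimum at the reactant end of the path. From end to end the calculation finds a reaction energy in electronic energy between the minima at the two ends of the path at ωB97M-V/def2-TZVP//B3LYP-D3(BJ)/def2-SVP in the gas phase that comes to 10.7 kcal/mol.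

B: How high is the climb at the geometry level itself?

A: There the step has a barrier of 34.9 kcal/mol in electronic energy above the minimum at the reactant end of the path at B3LYP-D3(BJ)/def2-SVP in the gas phase. A second functional on the same geometries yields a barrier of 43.1 kcal/mol in electronic energy above the minimum at the reactant end of the path at M06-2X/def2-TZVP//B3LYP-D3(BJ)/def2-SVP in the gas phase.

B: And the one that was asked for?

A: That comes out as a barrier of 43.7 kcal/mol in electronic energy above the minimum at the reactant end of the path at ωB97M-V/def2-TZVP//B3LYP-D3(BJ)/def2-SVP in the gas phase. The blind forecast of 43.0 kcal/mol for the barrier in electronic energy above the minimum at the reactant end of the path at ωB97M-V/def2-TZVP//B3LYP-D3(BJ)/def2-SVP in the gas phase was 0.7 kcal/mol too low, which counts as a hit.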